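`COC(=O)[C:8]1=[C:1](c2ccccc2F)[N:9](C)[C:7](=[O:2])[C:3]1=[O:6]>>COC(=O)[C:8](/[C:1](c1ccccc1F)=[N:9]/C)=[C:3]=[O:6].[C-:7]#[O+:2]`

`COC(=O)[C:8]1=[C:1](c2ccoc2)[N:9](C)[C:7](=[O:2])[C:3]1=[O:6]>>COC(=O)[C:8](/[C:1](c1ccoc1)=[N:9]/C)=[C:3]=[O:6].[C-:7]#[O+:2]`

One class holds both reactions shown: taken from left to right as drawn, either one is a loss of carbon monoxide from a pyrrole-2,3-dione to an imidoylketene.

The 2-fluorophenyl member and the 3-furyl member share one core on the left-hand side: a five-membered ring holding a nitrogen with a methyl group, two carbonyl groups on neighbouring ring carbons, and a carbon-carbon double bond with a methyl ester on one of its carbons. Round that ring, C1 is bonded to N9, N9 to C7, C7 to C3, C3 to C8, and C8 to C1. The right-hand side of each reaction holds two molecules: an open-chain imidoylketene and carbon monoxide, which is C7 and O2. N9-C7 breaks and C7-C3 breaks, so the ring is gone. C7-O2 rises to a triple bond. N9-C1 rises to a double bond, and this is the imine. C3-C8 rises to a double bond, and with O6 on C3 this is the ketene. C8-C1 drops to a single bond.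

The one group that is changed is the group on C1: a 2-fluorophenyl ring in one member, a 3-furyl ring in the other. C1 is an atom whose bonds change, so the group sits directly on such an atom on both sides: on the left on the ring carbon between N9 and C8, on the right on the imine carbon. The fluorine of the 2-fluorophenyl member and the ring oxygen of the 3-furyl member each stand three bonds from C1.

Two reaction energies within 1.0 kcal/mol of each other are too close to call; otherwise the more negative one is named as the lower; both reaction energies are defined alike: the difference between the separate, relaxed molecules of the two sides, with the left-hand side subtracted; neither the kind of energy nor the medium changes: each number is an electronic reaction energy in the gas phase; the four numbers rest on the structures optimised at B3LYP-D3(BJ)/def2-SVP.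

At M06-2X/def2-TZVP the reaction energy of the 2-fluorophenyl member is 28.4 kcal/mol and that of the 3-furyl member 31.3 kcal/mol: a difference of 2.9 kcal/mol, and the 2-fluorophenyl member lies lower.

At ωB97M-V/def2-TZVP, 28.4 kcal/mol is computed as the reaction energy of the 2-fluorophenyl member, 30.9 kcal/mol as that of the 3-furyl member, so that the 2-fluorophenyl member lies 2.5 kcal/mol lower.

Run the 3-furyl member's reaction forwards and the 2-fluorophenyl member's backwards, on paper: the energy of that exchange is the 3-furyl member's reaction energy less the 2-fluorophenyl member's.

The 2-fluorophenyl member's reaction energy shifts by 0.0 kcal/mol between M06-2X/def2-TZVP and ωB97M-V/def2-TZVP; the 3-furyl member's shifts by -0.4 kcal/mol; the difference was +2.9 kcal/mol and becomes +2.5 kcal/mol: a change of 0.4 kcal/mol.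

The count for this class covers 252 pairs built from 158 reactions: the median shift of a reaction energy is 0.3 kcal/mol in size, the median change of a difference 0.3 kcal/mol; eight in ten differences change by 0.6 kcal/mol or less; a lower member is named at M06-2X/def2-TZVP in 190 pairs; at ωB97M-V/def2-TZVP that member stays lower in 181, gives way in none, and the call is too close in 9; this pair is one of the pairs counted for the class.

In the case of one more pair from this class, carry the difference at M06-2X/def2-TZVP over unchanged; eight times out of ten the difference at ωB97M-V/def2-TZVP lies within 0.6 kcal/mol of that; of the 190 ranked pairs the ranking survives in 181; in this class one reaction energy alone shifts no more than a difference changes: 0.3 kcal/mol against 0.3 kcal/mol in the median; the 0.6 kcal/mol reflects how the differences scatter, not how accurate either level is.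

This pair's own difference changes by 0.4 kcal/mol between the two settings, within the rule's 0.6 kcal/mol; the 2-fluorophenyl member stays the lower member, at M06-2X/def2-TZVP and at ωB97M-V/def2-TZVP.

How often such an estimate holds was counted on some computed cases of the class; for further cases it may hold less often.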